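All the forecaster had in hand was the drawing of the step, `Br[C:1]([CH:2]=[C:6]=[O:9])=[O:8].C[C:10]#[CH:3]>>C[c:10]1[o:8][c:1](Br)[cH:2][c:6](=[O:9])[cH:3]1`, the list of bonds that change, and the level and medium of the planned calculation. It saw no number from that calculation: no energy, no length, no charge.

As drawn, from left to right, this step is a [4+2] cycloaddition of an alpha-oxoketene with an alkyne to a 4H-pyran-4-one. Partner A is `[O:9]=[C:6]=[CH:2][C:1](=[O:8])Br`, which bears C1, C2, C6, O8 and O9, and partner B is `[CH:3]#[C:10]C`, which bears C3 and C10.

Reading the drawing atom by atom, start with partner A. C1 carries the bromine and the carbonyl oxygen O8. C2 carries one hydrogen and links C1 to the ketene carbon C6, which carries O9. In partner B, C10 carries the methyl group and C3 carries the terminal hydrogen. Two bonds form, O8-C10 and C6-C3. Both reach across from one partner to the other: O8 and C6 are the two ends of the four-atom chain O8, C1, C2, C6, and C10 and C3 are the two alkyne carbons. The product, `C[c:10]1[cH:3][c:6](=[O:9])[cH:2][c:1](Br)[o:8]1`, is a six-membered ring with one oxygen in it. The bromine stays on C1, and O9 stays on C6 as a carbonyl oxygen.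

The forecaster reasoned that C6 was the most electrophilic site of partner A and that C3 was the more nucleophilic end of the alkyne. It argued that the methyl group on C10 would support positive charge at that carbon as the triple bond engaged. It reasoned that O8 was a weak nucleophile and that C10 was a substituted carbon, so it expected the carbon-oxygen bond to trail. The forecaster expected C6-C3 to have come a good way by the transition state, and it expected O8-C10 to stay clearly longer. The forecaster thought that acyl ketenes should be good four-atom partners. It reasoned that propyne was an unactivated alkyne with no heteroatom donor, and that bending it toward a ring shape should cost energy. The forecaster concluded with a figure for the enthalpy of activation. The forecaster judged that one bond well along and the other just beginning should mean a central transition state.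

Now to the computed path. Energies are given in enthalpy at ωB97M-V/def2-TZVP//B3LYP-D3(BJ)/def2-SVP in the gas phase, unless something else is named, and a barrier is counted from the separated molecules. For the whole step the calculation gives a reaction energy of -43.9 kcal/mol in enthalpy between the separate, relaxed molecules of the two sides at ωB97M-V/def2-TZVP//B3LYP-D3(BJ)/def2-SVP in the gas phase. To get there the two partners have to pay a barrier in enthalpy above the separated molecules at ωB97M-V/def2-TZVP//B3LYP-D3(BJ)/def2-SVP in the gas phase that comes to 20.3 kcal/mol. The blind forecast of 24.0 kcal/mol for the barrier in enthalpy above the separated molecules at ωB97M-V/def2-TZVP//B3LYP-D3(BJ)/def2-SVP in the gas phase was 3.7 kcal/mol too high.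

Next comes the geometry at the top of the hill. The new carbon-carbon bond ends as C6-C3 at 1.47 Å at the product end of the path, and the optimised transition state has C6-C3 at 1.85 Å at the transition state. The forecast of 2.12 Å for C6-C3 was 0.27 Å too long. The carbon-oxygen bond ends as O8-C10 at 1.37 Å at the product end of the path, and the optimised transition state has O8-C10 at 2.45 Å at the transition state. The forecast of 2.45 Å for O8-C10 was exactly right, which counts as a hit.

What do the frontier orbitals look like? Partner B brings the HOMO of partner B at -7.3 eV at B3LYP-D3(BJ)/def2-SVP and the LUMO of partner B at 1.3 eV at B3LYP-D3(BJ)/def2-SVP. Partner A brings the HOMO of partner A at -7.9 eV at B3LYP-D3(BJ)/def2-SVP and the LUMO of partner A at -2.5 eV at B3LYP-D3(BJ)/def2-SVP. The gap from the HOMO of partner B to the LUMO of partner A at B3LYP-D3(BJ)/def2-SVP, 4.8 eV, is smaller than the gap from the HOMO of partner A to the LUMO of partner B at B3LYP-D3(BJ)/def2-SVP, 9.2 eV.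

The bond orders are of Wiberg's kind, in the IAO basis and the charges are IAO charges, at B3LYP-D3(BJ)/def2-SVP. Across the two partners, partner B has given up 0.33 e of charge at the transition state, and partner A has taken up 0.33 e of charge at the transition state. Inside partner A the chain of bonds at the transition state shows a bond order of 1.26 for C1-C2 at the transition state, a bond order of 1.37 for C2-C6 and a bond order of 1.73 for O8-C1. Elsewhere the structure has a bond order of 1.85 for O9-C6 and a bond order of 2.36 for C10-C3.

The motion across the saddle point carries a single imaginary frequency of 311i cm-1. Of the stretching of the two forming bonds in the imaginary mode, C6-C3 makes up 82%, and of the stretching of the two forming bonds in the imaginary mode, O8-C10 makes up 18%.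

That leaves how far each new bond has come. C6-C3 stands at 47% of its change in bond order at the transition state, and O8-C10 stands at 7% of its change in bond order. In plain bond orders, the bond order of O8-C10 at the transition state, 0.08, is smaller than that of C6-C3, 0.50. As for timing, along the path the bonds change in one stage, and along the path C6-C3 changes before O8-C10. On average the two forming bonds stand at 27% of their change in bond order at the transition state, with a synchronicity of 0.27 at the transition state. The blind forecast that the transition state would be central does not hold: this is an early transition state.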